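What has to change in the bonds to get from the left side to the right side of `C[C:8](=[O:10])[CH:9]=[C:1]=[O:7].CCO[C:2]#[CH:4]>>CCO[c:2]1[o:10][c:8](C)[cH:9][c:1](=[O:7])[cH:4]1`, and how high is the barrier?

Start with the bonds. O10-C2 and C1-C4 have to form, and these are the only two new connections: no bond breaks outright, and every link on the left survives on the right. Now look at where those atoms sit. In `C[C:8](=[O:10])[CH:9]=[C:1]=[O:7]` the chain starts at the methyl group and runs to C8, which carries O10 as a ketone oxygen. It then goes on to C9, a carbon with one hydrogen, and on to C1, the ketene carbon, which is double-bonded to both C9 and O7. The chain O10, C8, C9, C1 has O10 and C1 at its ends. In `[CH:4]#[C:2]OCC` the triple bond C2-C4 joins C2, which carries the ethoxy group, to C4, which carries the terminal hydrogen.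

Now walk round `CCO[c:2]1[cH:4][c:1](=[O:7])[cH:9][c:8](C)[o:10]1`: C2, O10, C8, C9, C1, C4 and back to C2, a ring of six atoms. O10 stands between C2 and C8 as the ring oxygen. The methyl group remains on C8, the ethoxy group remains on C2, and O7 stays outside the ring as a carbonyl oxygen on C1. Next, count the drawn bonds along the ring. O10-C8 drops to a single bond, and so does C9-C1. C8-C9 rises to a double bond. C2-C4 drops to a double bond.

Energies are electronic, at B3LYP-D3(BJ)/def2-SVP; the barrier is counted from the complex of the two partners; each number in a solvent rests on single points at the gas-phase geometries and is set against the gas phase; 0.5 kcal/mol or less counts as about the same. The calculation gives this step a barrier of 9.4 kcal/mol in the gas phase. Acetonitrile raises the barrier by 1.5 kcal/mol in the conductor-like model and raises it by 1.5 kcal/mol in SMD. Toluene raises the barrier by 0.8 kcal/mol in the conductor-like model and raises it by 0.5 kcal/mol in SMD: the second counts as about the same as in the gas phase. Of the two solvents in the conductor-like model, acetonitrile gives the higher barrier, by 0.7 kcal/mol. Charges are IAO charges. The labelled atoms are O10, C8, C9, C1 and O7 of `C[C:8](=[O:10])[CH:9]=[C:1]=[O:7]` and C2 and C4 of `[CH:4]#[C:2]OCC`: at them O10-C2 and C1-C4 form, C8-C9 rises to a double bond, O10-C8 and C9-C1 each drop to a single bond, and C2-C4 drops to a double bond, while C1-O7 is drawn double on both sides. The labelled atoms bear about as much charge, whatever its sign, at the transition state as at the reactant end of the path. Take 100 steps computed alike whose labelled atoms bear about as much charge, signs aside, at the transition state: acetonitrile in the conductor-like model lowers the barrier in 47 of them, leaves it about the same in 35 and raises it in 18; this step is among the 18 with the higher barrier; in SMD acetonitrile raises this step's barrier.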